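What exactly happens to the atoms in `Fc1ccc([N:4]=[N+:8]=[N-:3])cc1.C[C:7]1=[CH:9]C1>>C[C@@:7]12C[C@@H:9]1[N:4](c1ccc(F)cc1)[N:8]=[N:3]2`?

Start with what sits on the atoms that take part. N4, at one end of the azide chain, carries a para-fluorophenyl ring, and N3, at the other end, carries no group at all. On the other molecule, C7 bears a methyl group and the ring methylene, while C9 bears one hydrogen and that same ring methylene. As drawn, from left to right, this step is a 1,3-dipolar cycloaddition of an azide to an alkene.

The azide, `[N-:3]=[N+:8]=[N:4]c1ccc(F)cc1`, is a chain of three nitrogens, N4, N8 and N3, with a formal plus charge on N8 and a formal minus charge on N3. Its partner, `C[C:7]1=[CH:9]C1`, is a methylcyclopropene: a three-membered carbon ring with a double bond between C7 and C9. The product, `C[C@@:7]12C[C@@H:9]1[N:4](c1ccc(F)cc1)[N:8]=[N:3]2`, is one neutral molecule with two fused rings, a five-membered ring of three nitrogens and two carbons and a three-membered carbon ring, and the two rings share C9-C7. Two bonds are new on the product side: N4-C9 joins the aryl-bearing nitrogen to the carbon with the hydrogen, and N3-C7 joins the other end nitrogen to the carbon with the methyl group. No bond is lost outright. C9-C7 drops to a single bond, and N4-N8 drops to a single bond as well. In the product, N4 carries the aryl ring, N8 and C9.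

All energies are electronic energies in the gas phase; a reaction energy is the difference between the separate, relaxed molecules of the two sides; the geometries come from B3LYP-D3(BJ)/def2-SVP and stay the same at both levels. The reaction energy of this step is -52.5 kcal/mol at B3LYP-D3(BJ)/def2-SVP, -55.5 kcal/mol at ωB97M-V/def2-TZVP: a shift of -3.0 kcal/mol. In this class, with 636 steps counted, the same change of level shifts the reaction energy by -2.8 kcal/mol in the median, by -3.9 kcal/mol to -1.6 kcal/mol in eight of ten; this step, one of those counted, lies inside that span. With a further step of this class in hand, take 2.8 kcal/mol off the value at B3LYP-D3(BJ)/def2-SVP, and the result estimates that step's reaction energy at ωB97M-V/def2-TZVP; 1.2 kcal/mol is the margin (how far that span reaches from its median); the margin tells how well the one level can stand in for the other in this class, not how accurate either is. This step by the rule: -52.5 kcal/mol less 2.8 kcal/mol comes to -55.3 kcal/mol, against -55.5 kcal/mol at ωB97M-V/def2-TZVP; the difference, 0.2 kcal/mol, is inside the margin.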